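How high is the barrier for this step? Let us put it on the board: `[CoH:5]<-1(<-[C-]#[O+])(<-[C-]#[O+])(<-[CH2:4]=[CH:3]1CO/N=C(\C)C(NCC1=NO[C@H](C1)C(C)(C)C)=O)<-[C-:1]#[O+]>>[Co:5](<-[C-:1]#[O+])([CH2:4][CH2:3]CO/N=C(\C)C(=O)NCC1=NO[C@H](C1)C(C)(C)C)(<-[C-]#[O+])<-[C-]#[O+]`. On the metal we count the hydride H5 and the alkene C3-C4, held side-on. The ligands of Co5 at the start include three carbon monoxide ligands. The chain on C3 ends in an isoxazoline ring bearing a tert-butyl group, and we leave it at the edge of the board. The step is a hydride shift from cobalt to the inner carbon of a bound alkene. C3-H5 forms while Co5-H5 and Co5-C3 turn into an agostic contact. The alkene starts turned across the bond from Co5 to H5 and must line up on the way. On Co5, C1 starts opposite H5, and at the end it stands beside H5. At the end H5 and C3 are held by Co5 in an agostic contact, which the drawing omits. OrbMol v2 (a neural network potential) yielded the energies and geometries; OrbMol v2 was fitted to ωB97M-V/def2-TZVPD, and a small network trained at that level on similar steps corrected both geometries and energies. The complex was treated as a singlet at all three points. Forms with the ligands rearranged were not computed, and no other reactive group of the molecule was tried.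

The forecaster was given the drawing, the kind of step, the method and a note on the starting form, and no number. The forecaster judged the metal an electron-saturated centre whose carbonyls withdrew density, which left H5 only weakly hydridic and the Co5-H5 bond soft, and it reasoned that the migration itself would be cheap. It expected the main cost to be geometric, as turning the alkene and bending H5 towards C3 gave up some back-donation into the alkene. It also reasoned that C3, the substituted carbon, offered mild resistance through its oxygen-bearing methylene group, while the long side chain stayed mostly a spectator. The forecaster therefore expected a barrier above that of a pre-aligned alkene but still modest. It judged the product a formally unsaturated alkyl in which a neighbouring carbon-hydrogen bond could donate to the vacant site and recover some energy. It weighed the new carbon-hydrogen and cobalt-carbon bonds against the lost cobalt-hydrogen bond, the alkene pi bond and two electrons of formal count, and it expected a moderately exothermic step. It also expected a fairly early, strongly bent saddle point, with Co5-H5 stretched only slightly and C3-H5 still long.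

Now we write the calculation on the board. Gas-phase electronic energy is meant, measured from the first minimum. The computation gives an 8.5 kcal/mol barrier. A single starting conformer stands behind the barrier. The end lies 1.4 kcal/mol above the start. Zero-point energy is left out of the electronic energies, and a hydrogen moves in this step. Next we turn from the energies to the atoms around H5. C3-H5 is 1.66 Å at the transition state and 1.17 Å after the step, and before the step Co5-H5 is 1.47 Å, at the saddle point 1.50 Å, after the step 1.75 Å. Co5-C3 measures 2.12 Å in the transition state, against 2.06 Å before the step and 2.22 Å after the step. Then we add the carbon frame and the remaining contacts on the metal. Before the step C3-C4 is 1.39 Å, at the transition state 1.40 Å, after the step 1.50 Å. Co5-C4 is 2.07 Å in the transition structure and 1.97 Å after the step, and Co5-C1 reads 1.79 Å in the transition structure, against 1.84 Å before the step and 1.77 Å after the step. The angle C4-Co5-H5 measures 88° in the transition state, and the angle Co5-H5-C3 is 84° at the saddle. Let us now set the forecast beside these entries and score it line by line. For the barrier the forecast came to 9.0 kcal/mol, 0.5 kcal/mol too high, and the forecast of -6.0 kcal/mol for end minus start was 7.4 kcal/mol too low. The guess for C3-H5 in the transition structure, 1.65 Å, proved 0.01 Å too short, and for Co5-H5 at the saddle point the guess, 1.50 Å, equals what was computed. Which carbon ends on cobalt was set by the drawing and not found by the calculation.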